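Student: When the ring of `CCC[CH:9]1C[O:3][CH2:8]1` opens to give `[CH-]=[O+]CCCCC`, what happens to the hydrogen, and where along the way is the top of the climb?

Tutor: Let us begin with what the drawing shows. The reactant is a four-membered ring holding one oxygen atom, O3. With labels it is `CCC[CH:9]1C[O:3][CH2:8]1`. C8 is a ring methylene carbon bonded to O3 on one side and to C9 on the other. C9 is the ring carbon that bears the propyl chain, and it also carries a hydrogen of its own. H8 is one of the hydrogens on C8.

Now the product, `CCC[CH2:9]C[O+:3]=[CH-:8]`. The ring is gone. C8 is still attached to O3, drawn with a double bond and with formal charges, plus on O3 and minus on C8. C9 is now a plain methylene carbon in an open chain. Reading the two drawings against each other gives the list of changes. C9-C8 breaks. C8-H8 breaks. C9-H8 forms. C8-O3 rises to a double bond. The hydrogen moves from one end of the breaking carbon-carbon bond to the other end, so C8, C9 and H8 make up a three-membered ring in the transition state, while O3 stands outside that ring.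

That leaves open questions. Where on the path does the transition state lie? How far has each of the three bonds come there? How high is the barrier? Does the path have one stage or several?

Two conventions come next. For bonding, the charges are IAO charges and the bond orders are of Wiberg's kind, in the IAO basis. For energies, unless something else is named, an energy here is an electronic energy at B3LYP-D3(BJ)/def2-SVP in the gas phase, and a barrier is counted from the minimum at the reactant end of the path.

On the shape of the path, the path runs in one stage. Now look at the triangle of C8, C9 and H8 at the top, where the hydrogen sits between its two carbon partners: at 38% of the stretch of the path in which the bonds change the electronic energy at B3LYP-D3(BJ)/def2-SVP in the gas phase is 84.4 kcal/mol above the minimum at the reactant end of the path, with C9-H8 at 1.33 Å (bond order 0.42), C8-H8 at 1.28 Å (0.51), C9-C8 at 2.12 Å (0.53). As for its place, judged by how far the bond changes have come, the transition state is central.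

Do the bonds change one by one? The calculation marks a midpoint for each of them. C9-H8 reaches half of its change at 41% of the stretch of the path in which the bonds change. C8-H8 reaches half of its change at 40% of that stretch, and C9-C8 reaches half of its change at 40% of that stretch.

Past the top, look at the same three distances again, and ask what remains between C8 and its old partners: at 76% of the stretch of the path in which the bonds change the electronic energy at B3LYP-D3(BJ)/def2-SVP in the gas phase is 75.5 kcal/mol above the minimum at the reactant end of the path, with C9-H8 at 1.11 Å (bond order 0.82), C8-H8 at 1.69 Å (0.12), C9-C8 at 2.34 Å (0.14).

Finally the height of the climb. The path's own top corresponds to an 84.4 kcal/mol barrier in electronic energy above the minimum at the reactant end of the path at B3LYP-D3(BJ)/def2-SVP in the gas phase. A single-point energy on the same geometries yields an 85.4 kcal/mol barrier in electronic energy above the minimum at the reactant end of the path at ωB97M-V/def2-TZVP//B3LYP-D3(BJ)/def2-SVP in the gas phase.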